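`C[C:4]1=[C:2](c2ccoc2)[CH2:8][S:5](=O)(=O)[CH2:6]1`

Two bonds have to break in this step, C8-S5 and C6-S5, and both belong to the sulfur atom S5 of the five-membered ring in `C[C:4]1=[C:2](c2ccoc2)[CH2:8][S:5](=O)(=O)[CH2:6]1`. C8-C2 rises to a double bond, C4-C6 rises to a double bond, and C2-C4, the double bond of the ring, drops to a single bond. S5 leaves with its two oxygen atoms as sulfur dioxide, `O=S=O`. The four carbons C6, C4, C2 and C8 remain as the diene `[CH2:6]=[C:4](C)[C:2](=[CH2:8])c1ccoc1`, with the methyl group on C4 and the furan ring on C2. One ring opens, and one molecule becomes two.

How high is the saddle point of this change, and what energy separates the two sides of the step? How far do these two numbers differ from one level of theory to another? The saddle point and the minima on both sides were optimised at B3LYP-D3(BJ)/def2-SVP, and each further level discussed here is a single point on those structures. The level is B3LYP-D3(BJ)/def2-SVP in the gas phase and the energies are given in electronic energy, unless something else is named; a barrier is counted from the reactant at its lowest located minimum.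

For the step as optimised, the calculation arrives at a barrier in electronic energy above the reactant at its lowest located minimum at B3LYP-D3(BJ)/def2-SVP in the gas phase that comes to 21.8 kcal/mol. The step as a whole has a reaction energy of 11.9 kcal/mol in electronic energy between the separate, relaxed molecules of the two sides at B3LYP-D3(BJ)/def2-SVP in the gas phase. These two values are the reference for each shift below.

The next level changes the basis set alone. Here the calculation returns a barrier in electronic energy above the reactant at its lowest located minimum at B3LYP-D3(BJ)/def2-TZVP//B3LYP-D3(BJ)/def2-SVP in the gas phase that comes to 27.1 kcal/mol. For the two sides of the step there is a reaction energy of 16.9 kcal/mol in electronic energy between the separate, relaxed molecules of the two sides at B3LYP-D3(BJ)/def2-TZVP//B3LYP-D3(BJ)/def2-SVP in the gas phase. Set against B3LYP-D3(BJ)/def2-SVP, B3LYP-D3(BJ)/def2-TZVP//B3LYP-D3(BJ)/def2-SVP raises the barrier, counted from the reactant at its lowest located minimum, by 5.4 kcal/mol, both in electronic energy in the gas phase.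

The level after that has another basis set again and carries no dispersion term in its name. This single point yields a barrier in electronic energy above the reactant at its lowest located minimum at B3LYP/6-31G(d)//B3LYP-D3(BJ)/def2-SVP in the gas phase that comes to 25.3 kcal/mol. The step as a whole then has a reaction energy of 9.4 kcal/mol in electronic energy between the separate, relaxed molecules of the two sides at B3LYP/6-31G(d)//B3LYP-D3(BJ)/def2-SVP in the gas phase. Set against B3LYP-D3(BJ)/def2-SVP, B3LYP/6-31G(d)//B3LYP-D3(BJ)/def2-SVP raises the barrier, counted from the reactant at its lowest located minimum, by 3.5 kcal/mol, both in electronic energy in the gas phase.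

A different functional enters next, and it keeps the basis set of the optimisation. The calculation now arrives at a barrier in electronic energy above the reactant at its lowest located minimum at PBE0-D3(BJ)/def2-SVP//B3LYP-D3(BJ)/def2-SVP in the gas phase that comes to 29.4 kcal/mol. The two sides of the step are separated by a reaction energy of 23.7 kcal/mol in electronic energy between the separate, relaxed molecules of the two sides at PBE0-D3(BJ)/def2-SVP//B3LYP-D3(BJ)/def2-SVP in the gas phase. Set against B3LYP-D3(BJ)/def2-SVP, PBE0-D3(BJ)/def2-SVP//B3LYP-D3(BJ)/def2-SVP raises the barrier, counted from the reactant at its lowest located minimum, by 7.6 kcal/mol, both in electronic energy in the gas phase.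

The remaining level differs from that of the optimisation in both functional and basis set. Its single point yields a barrier in electronic energy above the reactant at its lowest located minimum at ωB97X-D/6-311+G(d,p)//B3LYP-D3(BJ)/def2-SVP in the gas phase that comes to 31.7 kcal/mol. For the step as a whole there is a reaction energy of 15.7 kcal/mol in electronic energy between the separate, relaxed molecules of the two sides at ωB97X-D/6-311+G(d,p)//B3LYP-D3(BJ)/def2-SVP in the gas phase. Set against B3LYP-D3(BJ)/def2-SVP, ωB97X-D/6-311+G(d,p)//B3LYP-D3(BJ)/def2-SVP raises the barrier, counted from the reactant at its lowest located minimum, by 9.9 kcal/mol, both in electronic energy in the gas phase.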